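`Cl[c:2]1o[cH:3][cH:9][cH:6]1.COC(=O)[C:7](Cl)=[CH2:4]`

What did the forecaster have in front of it? Only the drawn molecules, the list of bonds that change, the method and the question. No geometry, no energy and no charge from the calculation was available to it.

The structures themselves can be read by anyone. One molecule is a five-membered ring with one oxygen atom and a chlorine on C2. The other is an alkene that carries a chlorine and a methyl ester group on C7 and ends in the methylene carbon C4. As for names, partner A is `Cl[c:2]1[cH:6][cH:9][cH:3]o1`, which bears C2, C3, C6 and C9, and partner B is `[CH2:4]=[C:7](Cl)C(=O)OC`, which bears C4 and C7. The whole step is `Cl[c:2]1o[cH:3][cH:9][cH:6]1.COC(=O)[C:7](Cl)=[CH2:4]>>COC(=O)[C@:7]1(Cl)[C@@:2]2(Cl)O[C@H:3]([CH:9]=[CH:6]2)[CH2:4]1`. Two bonds form: C2-C7 closes, and C3-C4 closes. C6-C9 rises to a double bond, while C2-C6, C9-C3 and C7-C4 each become single bonds in the drawn product. The reacting atoms form a ring of six atoms at the transition state, in the endo arrangement, with the ester carbonyl group s-cis to the reacting C7-C4 double bond.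

How did the forecast go from there? The forecaster reasoned that the ring diene would react reluctantly, because closing the new ring would cost it the special stability of its cyclic pi system. It expected the barrier to be that of a deactivated ring diene meeting a moderately activated acrylate, and it thought that the two quaternary centres would push the value up somewhat.

On the two new bonds the forecaster argued from the substituents. It reasoned that C2-C7 would join two chlorine-bearing carbons, one of them with the ester group as well, and that this end should be the poorly matched one. The forecaster thought that C3-C4 would join the unsubstituted ring carbon to the bare methylene end, the best nucleophile to the best electrophile. It therefore expected C3-C4 to form first and to be the shorter contact at the saddle point, with C2-C7 still stretched. Both contacts were expected to stand well short of the product geometry, so the forecaster concluded that the transition state would be early.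

Where do the two carbon-carbon contacts stand in the optimised saddle point? The structure has a single imaginary frequency of 414i cm-1, and in it the calculation places C2-C7 at 2.58 Å at the transition state. On this contact, the forecast of 2.60 Å for C2-C7 came out 0.02 Å too long, which counts as a hit.

The other contact comes next. The same geometry shows C3-C4 at 1.87 Å. The forecast of 2.12 Å for C3-C4 came out 0.25 Å too long. For reference, the finished adduct has C2-C7 at 1.59 Å at the product end of the path and C3-C4 at 1.56 Å.

How far has each bond come in terms of bonding? A convention is needed here: the charges are IAO charges and the bond orders are of Wiberg's kind, in the IAO basis, at B3LYP-D3(BJ)/def2-SVP. By that count, C2-C7 has made 22% of its change in bond order at the transition state, and C3-C4 has made 61% of its change in bond order. The motion along the imaginary mode is divided in this way: C3-C4 makes up 77% of the stretching of the two forming bonds in the imaginary mode. Then the average: on average the two forming bonds stand at 41% of their change in bond order at the transition state. That leads to the place of the saddle point on the path, where the blind forecast that the transition state would be early does not hold: this is a central transition state.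

What does it cost to get there? First the convention for energies: unless something else is named, an energy here is an electronic energy at ωB97M-V/def2-TZVP on geometries from B3LYP-D3(BJ)/def2-SVP in the gas phase, and a barrier is counted from the separated molecules. At the level of the geometry, the 18.0 kcal/mol of electronic energy to distort partner A, the 14.2 kcal/mol of electronic energy to distort partner B and the electronic interaction energy of -19.8 kcal/mol between them add up to the barrier of 12.4 kcal/mol in electronic energy above the separated molecules at B3LYP-D3(BJ)/def2-SVP in the gas phase. The other end of the step is fixed by a reaction energy in electronic energy between the separate, relaxed molecules of the two sides at ωB97M-V/def2-TZVP//B3LYP-D3(BJ)/def2-SVP in the gas phase that comes to -15.1 kcal/mol. The climb itself comes out as a 17.9 kcal/mol barrier in electronic energy above the separated molecules at ωB97M-V/def2-TZVP//B3LYP-D3(BJ)/def2-SVP in the gas phase. The blind forecast of 19.0 kcal/mol for the barrier in electronic energy above the separated molecules at ωB97M-V/def2-TZVP//B3LYP-D3(BJ)/def2-SVP in the gas phase came out 1.1 kcal/mol too high, which counts as a hit.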